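The forecaster had only the drawn reaction before it: `Cn1c2c[c:8]([Cl:4])c(cc2nc1SC)C(NNC(=O)OC(C)(C)C)=O.C[S-:7]>>n1(C)c(nc2c1c[c:8](c(C(=O)NNC(=O)OC(C)(C)C)c2)[S:7]C)SC.[Cl-:4]`. It reasoned that chloride should be a fair leaving group and that a soft thiolate should bind weakly to an aromatic carbon. It pictured both changing bonds stretched at a single saddle point.

What happens here is an attack by an anionic nucleophile on a halogen-bearing aromatic carbon.

How strongly is C8 activated? The forecaster judged the activation to be moderate. The acyl hydrazide carbonyl ortho to C8 should take up negative charge, though less well than a nitro or cyano group would. The methylated nitrogen of the fused imidazole should donate into the benzene ring, and the pyridine-like nitrogen should offer only slight help.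

What does the gas phase add? The forecaster expected the anion to be held by the acidic hydrazide hydrogens. That hold should be partly given up for sulfur to reach C8, and the forecaster reasoned that this loss would add to the barrier. The nearby amide hydrogen might keep some contact with sulfur or with the departing chloride.

How stretched should the two bonds be? The forecaster expected C8-Cl4 to show substantial but incomplete cleavage. It reasoned that sulfur would have to come close before the weakly activated ring took up charge.

The origin of both geometries and energies is a neural network potential named OrbMol v2. Throughout, energies are gas-phase free energy (1 atm, 298 K, low modes treated after Grimme), counted from the two partners' complex.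

How large is the barrier? Across the whole step the calculation gives a reaction energy of -27.5 kcal/mol, between the path's two minima, with the products still together as one complex. The computed step carries a barrier of 15.4 kcal/mol. The blind guess of 24.0 kcal/mol for the barrier lay 8.6 kcal/mol too high. A single conformer and arrangement of the partners was followed, and a lower one may exist.

What of the new bond to sulfur? For this question and the next, GFN2-xTB gave charges and Wiberg bond orders. The product has C8-S7 measuring 1.78 Å at the product end of the path. The saddle point shows C8-S7 with a bond order of 0.42 at the transition state, and its optimised structure has a C8-S7 separation of 2.32 Å at the transition state. The guess of 2.20 Å for C8-S7 ended up 0.12 Å too short.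

And the bond to chlorine? The reactant has C8-Cl4 of length 1.74 Å at the path's start. The saddle point shows C8-Cl4 with a bond order of 0.88 at the saddle point, and its computed structure shows C8-Cl4 of length 1.82 Å in the transition state. The guess of 2.10 Å for C8-Cl4 proved 0.28 Å too long. The potential was fitted to ωB97M-V/def2-TZVPD. To match DFT on steps of this kind, the energy of the saddle point was lowered by three tenths of a kcal/mol.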